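`[H]/N=[C:4](/N)[C:8](=C)/[N:3]=[N:7]/C`

The ring of four atoms in which the bonds change at the saddle point, made up of C4, C8, N3 and N7, belongs to this step: `[H]/N=[C:4](/N)[C:8](=C)/[N:3]=[N:7]/C>>[H]/N=[C:4](/N)[N:7](C)[N:3]=[C:8]=C`. The class of this step gathers steps that start from one molecule, drawn from a public data set and recomputed at one level, in each of which, as here, a carbon-nitrogen bond forms, a carbon-carbon bond breaks, a carbon-nitrogen single bond becomes a double bond and a nitrogen-nitrogen double bond becomes a single bond. In the steps of one class the same bonds change and the same ones share an atom; the members have at most 10 non-hydrogen atoms. The reactant is a single open-chain molecule of eight non-hydrogen atoms. C4 is the carbon of an amidine unit: it carries a doubly bonded nitrogen with one hydrogen and an amino group, and its third partner is C8. C8 is a vinyl carbon, doubly bonded to a terminal methylene group and singly bonded to N3. N3 and N7 make up an azo unit. N3 carries no further group, and N7 carries a methyl group at the end of the chain. The new bond C4-N7 forms between the amidine carbon and the nitrogen that bears the methyl group. C4-C8 breaks, which detaches the amidine unit from the vinyl carbon. C8-N3 rises to a double bond, and N3-N7 drops to a single bond. In the product a ketenimine unit is new: C8 is doubly bonded to N3 and to the methylene carbon, and N7 bears C4, N3 and its methyl group on three single bonds. The two barriers are taken from the minimum at the reactant end of the path; one level serves throughout, B3LYP-D3(BJ)/def2-SVP, for geometries and harmonic frequencies too; free energies are for an ideal gas at 1 atm, 298.15 K; in this class one molecule passes through the saddle point. A free energy of activation holds more than the electronic barrier: the changes in zero-point energy and thermal enthalpy, and the entropy change times minus the temperature. For this step the calculation gives 66.0 kcal/mol in electronic energy and 63.7 kcal/mol in free energy: its correction is -2.3 kcal/mol. 31 steps counted for the class: a median correction of -1.6 kcal/mol, four in five between -2.7 kcal/mol and -0.6 kcal/mol; this step's correction lies inside that range. To estimate a further step of this class, take 1.6 kcal/mol off its electronic barrier and expect to be within 1.1 kcal/mol, as for at least four in five counted steps. Checked on this step itself: 64.4 kcal/mol from the rule, 63.7 kcal/mol from the calculation, a distance of 0.7 kcal/mol, inside the margin.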